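Let us begin with the drawing on the board: `FC(F)(F)[C:8]#[N+:9][O-:6].CO[C:7]1=[CH:5]CCCC1=O>>CO[C@@:7]12C(=O)CCC[C@@H:5]1[O:6][N:9]=[C:8]2C(F)(F)F`. On the left, C8 carries the trifluoromethyl group and is triply bonded to N9. N9 holds the formal plus charge, and O6, bonded to N9, holds the formal minus charge. The other molecule is a six-membered ring with a carbon-carbon double bond between C7 and C5. C7 carries the methoxy group and is also bonded to the ketone carbon of the ring. C5 carries one hydrogen and is bonded to a ring methylene group.

As drawn, from left to right, this step is a 1,3-dipolar cycloaddition of a nitrile oxide to an alkene.

Reading across the arrow, C8-C7 forms and O6-C5 forms. C8, N9, O6, C5 and C7 then make up a new ring of five atoms, fused to the six-membered ring through C7 and C5. C7-C5 drops to a single bond. C8-N9 is drawn triple on the left and double on the right. On the right, the methoxy group still stands on C7, the hydrogen on C5 and the trifluoromethyl group on C8.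

Now we walk along the path from the reactant end, and we need our conventions on the board. For the numbers to come, energies are given in electronic energy at B3LYP-D3(BJ)/def2-SVP in the gas phase and a barrier is counted from the complex of the two partners, unless something else is named. Throughout, the bond orders are of Wiberg's kind, in the IAO basis.

We keep our eyes on the two new bonds, C8-C7 and O6-C5. In the computed path, the point at 24% of the stretch of the path in which the bonds change has an electronic energy at B3LYP-D3(BJ)/def2-SVP in the gas phase of 12.7 kcal/mol above the complex of the two partners, with 2.42 Å for C8-C7 (bond order 0.17), 2.30 Å for O6-C5 (0.19).

Where on the path does the transition state lie? The transition state lies at 32% of the stretch of the path in which the bonds change.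

How high is that saddle point? In the calculation, the step has a barrier of 13.3 kcal/mol above the complex of the two partners, in electronic energy at B3LYP-D3(BJ)/def2-SVP in the gas phase. Beside it, the calculation places a barrier of 16.3 kcal/mol above the complex of the two partners, in electronic energy at ωB97M-V/def2-TZVP//B3LYP-D3(BJ)/def2-SVP in the gas phase.

How far have the two forming bonds come at the saddle point? At the transition state the two forming bonds stand, on average, at 27% of their change in bond order; under 40% counts as early and over 60% as late, so it is early; the per cent of the stretch measures something else, the place on the way. The path runs in one stage.

Let us go back to C8-C7 and O6-C5, the same two bonds on the same path. Here the calculation has it that the point at 73% of the stretch of the path in which the bonds change has an electronic energy at B3LYP-D3(BJ)/def2-SVP in the gas phase of 4.2 kcal/mol below the complex of the two partners, with 1.94 Å for C8-C7 (bond order 0.67), 1.73 Å for O6-C5 (0.72).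

From the point at 73% of that stretch the energy has 30.3 kcal/mol yet to fall to the minimum at the product end of the path. The calculation gives a reaction energy of -34.5 kcal/mol between the minima at the two ends of the path, in electronic energy at B3LYP-D3(BJ)/def2-SVP in the gas phase. B3LYP-D3(BJ)/def2-SVP puts this step's reaction energy too high: on the same geometries ωB97M-V/def2-TZVP gives -45.4 kcal/mol.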